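`C[CH:12]([O:2]O)[CH2:6]N>>C[CH2:12][CH:6](N)[O:2]O` is the first reaction and `C[C:8]1=[C:9](N)O[CH2:3][C:1]1=[O:11]>>C[C:8](=[C:1]=[O:11])[C@:9]1(N)O[CH2:3]1` is the second reaction. Which of the two has the higher barrier, the exchange of a hydrogen and a hydroperoxy group between neighbouring carbons or the contraction of a five-membered oxygen ring to an epoxide that bears a ketene, and is the order in electronic energy also the order in free energy?

The first reaction starts from `C[CH:12]([O:2]O)[CH2:6]N`, a chain of three carbon atoms with single bonds throughout. One end is a methyl group. The middle carbon, C12, carries one hydrogen and the hydroperoxy group, attached through O2, and O2 holds the outer oxygen with its hydrogen. The other end, C6, is a methylene group that carries the amino group, and H6 is one of its two hydrogens. The drawing has nine bonds to hydrogen: three in the methyl group, one on C12, two on C6, two in the amino group and one at the outer oxygen. On this chain two bonds break and two form. C12-O2 breaks, which detaches the hydroperoxy group from the middle carbon, and C6-H6 breaks, which takes one hydrogen from the methylene group. C6-O2 forms and C12-H6 forms, and each migrating group ends on the carbon that the other has left. The oxygen-oxygen bond, the carbon-nitrogen bond and the carbon chain stay as drawn. In the product `C[CH2:12][CH:6](N)[O:2]O` C12 is a methylene group, and C6 holds the amino group, the hydroperoxy group and one hydrogen. New at the end is a carbon bound to nitrogen and to oxygen alike; gone is the placing of the two groups on neighbouring carbons. At the saddle point the reacting atoms C12, O2, C6 and H6 form a ring of four atoms.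

The second reaction starts from `C[C:8]1=[C:9](N)O[CH2:3][C:1]1=[O:11]`, a ring of five atoms. Going round, the ring holds C8, C9, an oxygen atom, the methylene carbon C3 and the carbonyl carbon C1, which is joined back to C8. C8 carries a methyl group and shares a double bond with C9, C9 carries the amino group, and O11 is the carbonyl oxygen on C1. The drawing has seven bonds to hydrogen: three in the methyl group, two in the amino group and two on C3. One bond breaks and one forms. C3-C1 breaks, which opens the five-membered ring between the methylene carbon and the carbonyl carbon. C3-C9 forms, and with the ring oxygen these two carbons make a ring of three atoms. C9-C8 drops to a single bond and C1-C8 rises to a double bond. C1 then has a double bond to C8 on one side and to O11 on the other, which is a ketene group. The product `C[C:8](=[C:1]=[O:11])[C@:9]1(N)O[CH2:3]1` is an epoxide whose carbon C9 holds the amino group and the ketene carbon C8, and C8 keeps its methyl group. All seven bonds to hydrogen stay on the atoms that held them at the start. Four of the five named atoms form a ring at the transition state, and C1-O11, a bond that changes only in its computed order, lies outside it.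

Both reactions are rearrangements in which the product holds the same atoms as the reactant. Both molecules bear a methyl group, an amino group and two oxygen atoms. The hydroperoxide is an open chain and stays one, and it exchanges two groups between neighbouring carbons. The cyclic ketone trades a ring of five atoms for a ring of three, breaks one carbon-carbon bond, forms another and moves its carbon-carbon double bond. An oxygen-oxygen bond stands in the chain molecule, a carbonyl group in the cyclic one. Read off the two drawings, one or more of the bonds that form or break in the first reaction end at a hydrogen atom, in the second reaction none does; both start from one molecule and end as one.

The level is ωB97M-V/def2-TZVP on geometries from B3LYP-D3(BJ)/def2-SVP in the gas phase throughout; each barrier is counted from the minimum at the reactant end of the path. Temperature 298.15 K; zero-point and thermal terms from a frequency calculation at B3LYP-D3(BJ)/def2-SVP. From electronic energy to free energy, the first reaction's barrier in kcal/mol reads 79.0 (electronic energy), 73.8 (zero-point energy added), 74.1 (enthalpy), 73.5 (free energy, harmonic, 1 atm), 73.6 (free energy, low modes after Grimme, 1 M). For the second reaction, in kcal/mol: 77.3 in electronic energy, 74.8 with zero-point energy, 74.8 as an enthalpy, 75.0 as a free energy (harmonic, 1 atm), 74.9 as a free energy (low modes after Grimme, 1 M). Moving the standard state from 1 atm to 1 M leaves both free-energy barriers as they are: in each reaction one species goes in and one saddle point comes out. The low modes' treatment after Grimme moves the first reaction's barrier by +0.1 and the second's by -0.1 kcal/mol in the last step, apart from the standard state.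

In the calculation of the chain swap and the ring contraction, adding zero-point energy moves the first reaction's barrier by -5.2 and the second reaction's by -2.5 kcal/mol: the first reaction's step is the lower by 2.7 kcal/mol. Counted against the bonds to hydrogen of each drawing, the first reaction has nine modes above 2,500 cm-1 in the reactant and eight at the saddle point; the second has seven and seven; in both the first count equals the number of bonds to hydrogen atoms. C6-H6 breaks and C12-H6 forms on the three-carbon chain; of the two zero-point steps the modes above 2,500 cm-1 give -3.9 in the first reaction and 0.0 kcal/mol in the second, 3.9 kcal/mol apart, the lower in the first reaction; all other modes together give -1.3 in the first and -2.5 kcal/mol in the second. Set against other pairs, the zero-point step is the lower where a hydrogen is among the atoms whose bonds form or break, as in 79 of 100 pairs of this kind. In the first reaction the bond to hydrogen that is being broken has lost its stiff stretch at the saddle point: that motion has become the way over the barrier; half a quantum of a stretch near 3,000 cm-1, some 4 kcal/mol, is no longer there to be paid. H6 travels from one carbon to its neighbour, and -5.2 kcal/mol is the first reaction's zero-point step; the 830 reactions from one molecule, where a hydrogen goes from carbon to carbon, have a median of -3.7, with the first tenth at -5.2 and the last at -2.7 kcal/mol: it lies just at the first. For the computed contraction of the five-membered ring, the second reaction's zero-point step, -2.5 kcal/mol, lies between the first and the last tenth of the 2,894 reactions from one molecule with no hydrogen among the atoms whose bonds form or break, whose changing bonds close a ring of four: median -1.9, first and last tenth -3.3 and -0.8 kcal/mol. Between the hydroperoxide shift and the ring contraction, in electronic energy the first reaction's barrier is the higher by 1.7 kcal/mol; in free energy (low modes after Grimme, 1 M) the second reaction's is, by 1.3 kcal/mol: the order has turned round.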